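`C[C:3](C)=[N:4][N:9](N)[CH:8](C)[CH3:7]`

Start with what the drawing shows. C3 carries two methyl groups and a double bond to N4, and N4 is joined by a single bond to N9. N9 bears an amino group and an isopropyl group. C8 is the isopropyl carbon bonded to N9; it carries one methyl group and the methyl carbon C7, and H7 sits on C7. As drawn, the reaction is `C[C:3](C)=[N:4][N:9](N)[CH:8](C)[CH3:7]>>C[CH:8]=[CH2:7].C[CH:3](C)/[N:4]=[N:9]/N`.

What must change can be read across the arrow. One bond forms and two break: C3-H7 forms, while C7-H7 and C8-N9 break. C8-C7 rises to a double bond, N9-N4 rises to a double bond, and C3-N4 drops to a single bond. The transition state has a ring of six atoms: C3, N4, N9, C8, C7 and H7.

So what has to be known? Whether the path runs in one stage, how high the barrier stands, where the transition state lies, and in what sequence the bonds change. Can a drawing answer any of that? Only as an expectation.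

The forecaster reasoned that all these changes would belong to one concerted event, and it expected a single transition state on a path of one stage. The forecaster reasoned that the hydrogen would land on a carbon and that a carbon-nitrogen single bond would be severed with no charge separation to help. The forecaster judged that the amino group and the methyl groups would offer only mild help, and it inferred a figure for the barrier from these points. The forecaster reasoned that the outcome would be not strongly exothermic, so the transition state should be central. The forecaster argued that H7 would have to approach C3 before C8-N9 could weaken, so the change at C7-H7 should run ahead of the change at C8-N9.

Before any number can mean anything, the yardstick has to be fixed. Barriers are counted from the minimum at the reactant end of the path; unless something else is named they are given in electronic energy, in the gas phase, at B3LYP-D3(BJ)/def2-SVP. By bond order is meant the Wiberg bond order in the IAO basis, by charge the IAO charge.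

Three distances are worth watching along the path: C3-H7, C7-H7 and C8-N9. Where do they stand near the start of the stretch in which the bonds change? 1% into the stretch of the path in which the bonds change, the electronic energy at B3LYP-D3(BJ)/def2-SVP in the gas phase stands at 18.0 kcal/mol above the minimum at the reactant end of the path; C3-H7 is 2.05 Å long (bond order 0.03), C7-H7 is 1.10 Å long (0.93), C8-N9 is 1.66 Å long (0.87).

Where, then, is the saddle point? The transition state lies at 53% of the stretch of the path in which the bonds change. The blind forecast that the transition state would be central holds: judged by how far the bond changes have come, the transition state is central.

How high does it stand? The calculation gives a 45.2 kcal/mol barrier in electronic energy above the minimum at the reactant end of the path at B3LYP-D3(BJ)/def2-SVP in the gas phase. Is one level enough for a sceptic? Beside that figure stands a 53.4 kcal/mol barrier in electronic energy above the minimum at the reactant end of the path at ωB97M-V/def2-TZVP//B3LYP-D3(BJ)/def2-SVP in the gas phase. On the height of the climb, the blind forecast of 38.0 kcal/mol for the barrier in electronic energy above the minimum at the reactant end of the path at B3LYP-D3(BJ)/def2-SVP in the gas phase came out 7.2 kcal/mol too low.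

Does anything interrupt the path between the two ends? The shape of the profile is the thing to check here: the blind forecast that the path would run in one stage holds: the path has a single stage.

Do the three bonds change together or one after the other? Each has its own mark on the stretch. C8-N9 reaches half of its change at 45% of the stretch of the path in which the bonds change. C7-H7 reaches half of its change at 54% of that stretch, and C3-H7 reaches half of its change at 55% of that stretch. The blind forecast that C7-H7 would change before C8-N9 along the path has the numbers leaning against it: they put C8-N9 ahead, though not by enough on every measure for a firm call.

What can be said of the saddle point itself? C8-N9 is further along than C7-H7 at the transition state, and at the transition state, C3-H7 is less advanced than C8-N9.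

What do the same three bonds look like beyond the saddle point? 75% into the stretch of the path in which the bonds change, the electronic energy at B3LYP-D3(BJ)/def2-SVP in the gas phase stands at 31.0 kcal/mol above the minimum at the reactant end of the path; C3-H7 is 1.11 Å long (bond order 0.81), C7-H7 is 1.76 Å long (0.09), C8-N9 is 2.36 Å long (0.09).

The point at 75% of that stretch is not the path's end: its energy stands 20.4 kcal/mol above the minimum at the product end of the path. Then comes a reaction energy in electronic energy between the minima at the two ends of the path at B3LYP-D3(BJ)/def2-SVP in the gas phase that comes to 10.6 kcal/mol.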